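`FC(F)(F)[C:5]([CH:7]=[CH2:3])=[CH2:8].C1CC1[CH:1]=[O:2]>>FC(F)(F)[C:5]1=[CH:7][CH2:3][C@H:1](C2CC2)[O:2][CH2:8]1`

`C[C:5]([CH:7]=[CH2:3])=[CH2:8].C1CC1[CH:1]=[O:2]>>C[C:5]1=[CH:7][CH2:3][C@H:1](C2CC2)[O:2][CH2:8]1`

Read from left to right, both reactions drawn here are of one class: each is a hetero-Diels-Alder reaction of a diene with a heterodienophile.

The single change between the two structures lies on C5 of the diene: the trifluoromethyl member carries a trifluoromethyl group there, the methyl member a methyl group. Each diene is a chain of four carbons, C8, C5, C7 and C3, with double bonds C5-C8 and C3-C7 joined through the single bond C7-C5. The partner in both reactions is cyclopropanecarbaldehyde, whose aldehyde carbon C1 bears the cyclopropyl ring and a double bond to the oxygen O2. Two new bonds form in both reactions, C3-C1 and C8-O2. No bond breaks outright as drawn. C1-O2 drops to a single bond, C3-C7 drops to a single bond, C5-C8 drops to a single bond, and C7-C5 rises to a double bond. The varied group sits on an inner carbon of the diene: C5 forms neither new bond itself, and it is bonded directly to C8, one end of the new C8-O2 bond. Each product is a dihydropyran, a six-membered ring of five carbons and one oxygen, running O2, C1, C3, C7, C5, C8. The varied group stays on C5, and the cyclopropyl ring stands on C1, next to the ring oxygen.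

A gap is called only where it is larger than 1.0 kcal/mol; the zero of both barriers is the separated molecules; no structure is optimised anew for either level: the geometries are those of B3LYP-D3(BJ)/def2-SVP; electronic energy and the gas phase hold for every barrier here. At B3LYP/def2-SVP, the trifluoromethyl member has a barrier of 28.6 kcal/mol and the methyl member one of 32.7 kcal/mol: the two lie 4.1 kcal/mol apart, and the trifluoromethyl member has the lower barrier. The trifluoromethyl member's barrier stands at 20.8 kcal/mol and the methyl member's at 25.4 kcal/mol at B3LYP-D3(BJ)/def2-SVP; the trifluoromethyl member's is the lower by 4.6 kcal/mol. Set against B3LYP/def2-SVP, B3LYP-D3(BJ)/def2-SVP moves the trifluoromethyl member's barrier by -7.8 kcal/mol and the methyl member's by -7.3 kcal/mol; with its sign, as the methyl member's barrier less the trifluoromethyl member's, the gap reads +4.1 kcal/mol and then +4.6 kcal/mol: a move of 0.5 kcal/mol. With 509 pairs of 516 reactions of this class counted, the median size of a barrier's move is 7.2 kcal/mol, that of a gap's move 0.3 kcal/mol; 0.8 kcal/mol or less holds for eight of ten gaps; counted over the 349 pairs whose gap is called at B3LYP/def2-SVP: the same order at B3LYP-D3(BJ)/def2-SVP in 322, the other order in 2, too close to call in 25; this pair is among those counted. As for a further pair of this class, the gap at B3LYP/def2-SVP stands for the gap at B3LYP-D3(BJ)/def2-SVP, give or take 0.8 kcal/mol in eight cases of ten; a barrier by itself moves by 7.2 kcal/mol in the median, at least twice as far as a gap (0.3 kcal/mol); these numbers are on the change of level alone, not on how true either level is. The gap of this pair moves by 0.5 kcal/mol, which lies within the 0.8 kcal/mol of eight in ten; the order of the two holds, with the trifluoromethyl member the lower at B3LYP/def2-SVP as at B3LYP-D3(BJ)/def2-SVP.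

How often such an estimate holds was counted on some computed cases of the class; for further cases it may hold less often.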